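Take this step and read off the groups on and next to the reacting atoms: `FC/[C:3](=[O+:4]/[O-:7])[CH2:1]F>>FC/[C:3]([O:4][OH:7])=[CH:1]/F`. The step drawn here, read from left to right, is a 1,4-shift of a hydrogen from the syn alkyl group of a carbonyl oxide to its end oxygen. What do you find at C3 in the reactant? C3 carries two fluoromethyl groups, and C1 is the carbon of one of them. C3 also has a double bond to O4, which bears the formal positive charge and is joined to O7, which bears the formal negative charge. And at C1? You see one fluorine, one further hydrogen, and H1, the reacting hydrogen. H1 passes from C1 to O7: the H1-C1 bond breaks and the H1-O7 bond forms. C1-C3 rises to a double bond, and C3-O4 drops to a single bond. What is the product? It is a hydroperoxide with no formal charges, and its alkene carbon C1 carries fluorine and one hydrogen. Barriers are told in electronic energy, at B3LYP-D3(BJ)/def2-SVP; no structure was relaxed in a solvent model: each such model acts on the gas-phase geometries as they are; a barrier is counted from the reactant at its lowest located minimum. From the gas phase to a conductor-like polarizable continuum model of toluene this step's barrier goes from 27.9 kcal/mol to 28.3 kcal/mol, and the shift is +0.4 kcal/mol. Looking at all 62 counted steps of this class, eight of ten shifts lie from +0.5 kcal/mol to +1.6 kcal/mol, around a median of +1.0 kcal/mol; this step belongs to those counted and lies below that span. With a further step of the class in view, the barrier in the gas phase plus 1.0 kcal/mol serves as the estimate of the one in the conductor-like model of toluene, the margin being 0.6 kcal/mol (so far does the span reach from its median); such a margin leaves the continuum model's own error aside; at 0.6 kcal/mol the margin is over half of the median's 1.0 kcal/mol: the rule says which way the barrier shifts rather than how far. On the present step 27.9 kcal/mol plus 1.0 kcal/mol comes out at 28.9 kcal/mol, beside 28.3 kcal/mol computed in the conductor-like model of toluene; the two lie 0.6 kcal/mol apart, inside the margin; with nothing added the gap would be 0.4 kcal/mol: on this step the rule does worse than leaving the barrier as it is; the margin goes by the span's longer side, so a step past the end that lies nearer the median may still be inside it.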